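You asked: how does the reaction `C/[CH:1]=[C:8](N)/[C:5](C)=[C:4](\C)N>>C[CH:1]1[C:8](N)=[C:5](C)[C:4]1(C)N` run, and how high is its barrier?

Let us begin with what the drawing shows, and read the open chain from its left end. C1 carries a methyl group and a hydrogen, and it is double-bonded to C8. C8 carries an amino group and is joined by a single bond to C5. C5 carries a methyl group and is double-bonded to C4. C4, the other end of the chain, carries a methyl group and an amino group. So each of the four chain carbons bears at least one group besides hydrogen.

Now read the right-hand side. C4 and C1 are joined there, so a ring of four atoms closes, made of C1, C8, C5 and C4. One bond forms, C4-C1, and none breaks. The other three bonds of the ring change their order: C8-C1 drops to a single bond, C8-C5 rises to a double bond, and C5-C4 drops to a single bond. The two amino groups and the three methyl groups stay on their carbons.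

Let us pause here, with no number yet, and hear what a forecaster thought from the structures alone. The forecaster reasoned that this was a thermal electrocyclic closure of a four-electron diene. It thought the two end carbons would rotate the same way as the new sigma bond formed. It concluded that a single concerted event with one transition state should make the path run in one stage. The forecaster expected the closure to be uphill, with a conjugated pi system traded for a four-membered ring and one sigma bond. It reasoned that C4 would make matters worse by becoming a saturated centre whose amino group lost its conjugation. The forecaster reasoned that an uphill step should have a transition state resembling the product, so it judged that transition state late. It argued that the barrier should combine the cost of the twist with the cost of the uphill closure. It assumed the amino groups would offer the process no real help.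

Now keep the drawing beside you, and we will walk along the path from the reactant end. In what comes next, energies are given in electronic energy at B3LYP-D3(BJ)/def2-SVP in the gas phase, unless something else is named, and a barrier is counted from the minimum at the reactant end of the path. As for the bonds, by bond order is meant the Wiberg bond order in the IAO basis, by charge the IAO charge.

The pair to watch is C4 and C1, the two chain ends that the new bond must join. 1% into the stretch of the path in which the bonds change, the electronic energy at B3LYP-D3(BJ)/def2-SVP in the gas phase stands at 11.7 kcal/mol above the minimum at the reactant end of the path; C4-C1 is 2.74 Å long (bond order 0.09).

Where does the transition state lie? The transition state comes at 61% of the stretch of the path in which the bonds change. Look at C4 and C1 once more at that point. 61% into the stretch of the path in which the bonds change, the electronic energy at B3LYP-D3(BJ)/def2-SVP in the gas phase stands at 31.5 kcal/mol above the minimum at the reactant end of the path; C4-C1 is 2.21 Å long (bond order 0.46). The point at 61% of that stretch is not the path's end: its energy stands 23.6 kcal/mol above the minimum at the product end of the path. For the whole step, the calculation gives a 7.9 kcal/mol reaction energy in electronic energy between the minima at the two ends of the path at B3LYP-D3(BJ)/def2-SVP in the gas phase.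

How high, then, is the climb? The step has a 31.5 kcal/mol barrier in electronic energy above the minimum at the reactant end of the path at B3LYP-D3(BJ)/def2-SVP in the gas phase. Beside it stands a 34.1 kcal/mol barrier in electronic energy above the minimum at the reactant end of the path at ωB97M-V/def2-TZVP//B3LYP-D3(BJ)/def2-SVP in the gas phase. The blind forecast of 41.0 kcal/mol for the barrier in electronic energy above the minimum at the reactant end of the path at B3LYP-D3(BJ)/def2-SVP in the gas phase was 9.5 kcal/mol too high.

On the new bond itself, C4-C1 reaches half of its change at 62% of the stretch of the path in which the bonds change. And for the place of the saddle point on the path, the blind forecast that the transition state would be late does not hold: judged by how far the bond changes have come, the transition state is central. The forecast that the path would run in one stage holds: the path has a single stage.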